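`C/[N:7]=[C:2](/C)[C:3](=[O:9])[NH:4]O`

N4-N7 has to form and N4-C3 has to break, in the reaction `C/[N:7]=[C:2](/C)[C:3](=[O:9])[NH:4]O>>C[N:7]([C:2](C)=[C:3]=[O:9])[NH:4]O`. In this step a nitrogen-nitrogen bond forms, a carbon-nitrogen bond breaks, a carbon-carbon single bond becomes a double bond and a carbon-nitrogen double bond becomes a single bond; the steps of its class, steps that start from one molecule, taken from a public data set and computed anew, all share this pattern of bonds between the same elements. Membership goes by the changing bonds and by which of them share an atom, not by what else the molecule bears; the largest member has 9 non-hydrogen atoms.

The reactant is a single open-chain molecule, a hydroxamic acid with an imine on the carbon next to its carbonyl group. C3 is the carbonyl carbon: it carries O9, N4 and C2. N4 is the amide nitrogen and bears one hydrogen and a hydroxy group. C2 is the imine carbon; it has a methyl group of its own and is double-bonded to N7, and N7 bears a methyl group as well. C3 and N7 are both joined to C2, and the step shifts N4 from the one to the other: N4-C3 breaks and N4-N7 forms. C2-N7 drops to a single bond and C3-C2 rises to a double bond. At the saddle point four of the five labelled atoms form a ring, and the fifth lies outside it. What is new in the product is a ketene end, with C3 bearing double bonds to C2 and O9 and nothing else, and a nitrogen-nitrogen link: N7 now has three single bonds, to C2, to its methyl group and to N4, and N4 has lost its carbon neighbour.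

Counted from the minimum at the reactant end of the path: electronic energies, gas phase, geometries from B3LYP-D3(BJ)/def2-SVP throughout. 77.4 kcal/mol at M06-2X/def2-TZVP, 75.8 kcal/mol at ωB97M-V/def2-TZVP: this step's barrier moves by -1.6 kcal/mol between the two. Its class, 67 steps computed alike, has a median of -1.4 kcal/mol for that change, with eight of ten from -2.2 kcal/mol to -0.8 kcal/mol: this step lies inside that span. For a next step of this class computed alike, add the class's median to its barrier at M06-2X/def2-TZVP and allow 0.8 kcal/mol either way for the barrier at ωB97M-V/def2-TZVP: in the class itself that held for eight of ten or more of the steps. This step's own barriers, 77.4 kcal/mol at M06-2X/def2-TZVP and 75.8 kcal/mol at ωB97M-V/def2-TZVP, differ by 1.6 kcal/mol; adding the median gives 76.0 kcal/mol and leaves 0.2 kcal/mol: within the allowance. This step belongs to the 67 steps counted.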